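Look at what sits on the reacting atoms in the reaction as drawn: `[N-:1]=[N+:4]=[O:9].COC(=O)C[C:3]#[CH:8]>>COC(=O)C[c:3]1[o:9][n:4][n:1][cH:8]1`. The step drawn here, read from left to right, is a 1,3-dipolar cycloaddition of nitrous oxide to an alkyne.

What stands on each carbon of the alkyne? C8 carries one hydrogen and its triple bond to C3. C3 carries a methylene group, and that methylene carbon is joined to the carbonyl carbon of a methyl ester, which puts one carbon between the ester group and C3. And the other molecule? It is a chain of three atoms, N1, N4 and O9, with N4 in the middle; the drawing gives N4 a formal positive charge and N1 a formal negative charge, and O9 bears no charge. Which bonds are new? O9-C3 forms, joining the oxygen end of the chain to the carbon with the methylene group, and N1-C8 forms, joining the nitrogen end to the carbon with the hydrogen. What do you get? A five-membered ring, drawn with no formal charges, running C3, O9, N4, N1, C8 and back to C3, where C3-C8, the triple bond of the alkyne, is now a ring bond.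

One level serves throughout, B3LYP-D3(BJ)/def2-SVP, and the energies are electronic; as its zero a barrier has the separated molecules; the structures are the gas-phase ones throughout, and a solvent model is laid on them in single-point calculations. In the gas phase this step's barrier is 22.6 kcal/mol; in a conductor-like polarizable continuum model of toluene it is 23.9 kcal/mol: a change of +1.3 kcal/mol. Among the steps counted for the class, 99 in all, eight of ten shifts lie from +0.8 kcal/mol to +1.3 kcal/mol, around a median of +1.0 kcal/mol; this step, itself counted, lies at the upper edge of that span. If a further step of this class is in question, the class's rule gives that step's barrier in the conductor-like model of toluene as the one in the gas phase plus 1.0 kcal/mol; the margin on that is 0.3 kcal/mol (so far does the span reach from its median); the margin speaks of the shift alone and leaves open whether the continuum model is right. Taking this step as the case, 22.6 kcal/mol plus 1.0 kcal/mol is 23.6 kcal/mol; computed in the conductor-like model of toluene, the barrier is 23.9 kcal/mol, so that 0.3 kcal/mol lies between the two, inside the margin; had nothing been added, 1.3 kcal/mol would lie between the two.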